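`O=[C:2]=[CH:9]F.CC(C)[CH:6]=[O:1]>>CC(C)[C@H:6]1[C@@H:9](F)[C:2](=O)[O:1]1`

`O=[C:2]=[CH:9]Cl.CC(C)[CH:6]=[O:1]>>CC(C)[C@H:6]1[C@@H:9](Cl)[C:2](=O)[O:1]1`

The two reactions shown share their class: either one, taken from left to right as drawn, is a [2+2] cycloaddition of a ketene with a carbonyl compound to a beta-lactone.

Only one thing differs between the two: the fluoro member has fluorine on C9 where the chloro member has chlorine. Left-hand side of each: two molecules, the ketene, with C9 double-bonded to C2, and an aldehyde, whose carbonyl carbon C6 is double-bonded to O1 and carries an isopropyl group. Right-hand side of each: one molecule, the beta-lactone, with a four-membered ring. New on the right, for both members: C9-C6 and C2-O1, which close that ring, with C6, C9, C2 and O1 as its atoms. No bond is gone outright: C9-C2 drops to a single bond, and C6-O1 drops to a single bond. The halogen sits directly on C9 on both sides, an atom whose bonds change: at the ketene's end on the left, in the ring on the right, bonded to C6 and C2.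

What is compared throughout is the electronic reaction energy in the gas phase; structures are not part of the comparison: reactants and products are those optimised at B3LYP-D3(BJ)/def2-SVP for both levels; both reaction energies are defined alike: the difference between the separate, relaxed molecules of the two sides, with the left-hand side subtracted; lower means further towards the negative; at 1.0 kcal/mol or less apart, two reaction energies are too close to call.

The fluoro member's reaction energy at B3LYP-D3(BJ)/def2-SVP amounts to -45.3 kcal/mol, the chloro member's to -38.4 kcal/mol, so that the fluoro member lies 6.9 kcal/mol lower.

At ωB97M-V/def2-TZVP the fluoro member shows a reaction energy of -45.9 kcal/mol, the chloro member one of -38.5 kcal/mol: a difference of 7.4 kcal/mol, and the fluoro member lies lower.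

The difference, the chloro member's reaction energy less the fluoro member's, is itself a reaction energy: that of a formal exchange, the chloro member's reaction run forwards and the fluoro member's run backwards.

As the level changes, the fluoro member's reaction energy shifts by -0.6 kcal/mol, the chloro member's by -0.1 kcal/mol: the difference goes from +6.9 kcal/mol to +7.4 kcal/mol, a change of 0.5 kcal/mol.

For this class the count runs over 461 pairs, which draw on 357 reactions: 0.4 kcal/mol is the median size of a difference's change, 0.8 kcal/mol that of a reaction energy's shift; in eight pairs out of ten the change is 0.9 kcal/mol or less; 393 pairs can be ranked at B3LYP-D3(BJ)/def2-SVP, and at ωB97M-V/def2-TZVP the ranking is unchanged in 382, reversed in none and lost, as too close, in 11; that count includes this pair.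

In the case of one more pair from this class, the difference at B3LYP-D3(BJ)/def2-SVP serves as the estimate at ωB97M-V/def2-TZVP, to within 0.9 kcal/mol eight times out of ten; of the 393 ranked pairs the ranking survives in 382; single reaction energies are shifted at least twice as much, 0.8 kcal/mol against 0.4 kcal/mol in the median; whether either level is right in itself, these counts do not say.

Held against that rule, this pair's difference changes by 0.5 kcal/mol, within the rule's 0.9 kcal/mol; and the fluoro member keeps the lower reaction energy from B3LYP-D3(BJ)/def2-SVP to ωB97M-V/def2-TZVP.

How often such an estimate holds was counted on some computed cases of the class; for further cases it may hold less often.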